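How close can someone come to this transition state with only the structures in hand?

Let us go slowly, and begin with what the forecaster could see and what it could not. It had the two drawn molecules, the bonds that change, the level and the medium, and it had none of the calculation's numbers. Here is the step it looked at: `COC(=O)[N-:5][N+:6](C)=[CH2:4].CC(=O)O[CH:1]=[CH2:9]>>COC(=O)[N:5]1[N:6](C)[CH2:4][C@H:1](OC(C)=O)[CH2:9]1`. As drawn, from left to right, this step is a 1,3-dipolar cycloaddition of an azomethine imine to an alkene. Partner A is `[CH2:4]=[N+:6](C)[N-:5]C(=O)OC`, which bears C4, N5 and N6, and partner B is `[CH2:9]=[CH:1]OC(C)=O`, which bears C1 and C9.

Read the structures atom by atom. In partner A, C4 is a methylene end double-bonded to N6, which carries a methyl group and a formal plus charge. Next to N6 stands N5, with a formal minus charge and the methoxycarbonyl group. In partner B, C1 carries the acetoxy group and is double-bonded to C9. Two bonds form, C4-C1 and N5-C9. C4-N6 and C1-C9 each drop to a single bond. The product holds a ring of five atoms, three carbons and two nitrogens. The path in question is the exo one, with acetoxy as the reference group.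

Now the forecaster's reasoning. The forecaster reasoned that bonding at the oxygen-bearing C1 would be the less favourable contact. It expected C4-C1 to be the longer distance at the transition state. The forecaster reasoned that N5 would be the most nucleophilic atom of partner A and that C9 would be the most accessible alkene carbon. It expected N5-C9 to be the more advanced contact. The forecaster reasoned that the dipole and the ester oxygen would lose conjugation as the bonds close. It concluded that the transition state should be central. The forecaster judged partner A moderately reactive and partner B a sluggish partner. It expected the barrier above the complex to be intermediate.

With that in mind, we can open the calculation one question at a time. Start with the path itself. The path has a single stage. Its transition state has a single imaginary frequency of 412i cm-1. Inside that mode, C4-C1 makes up 62% of the stretching of the two forming bonds in the imaginary mode, and N5-C9 makes up 38% of the stretching of the two forming bonds in the imaginary mode.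

Next come the two contacts, taken one at a time. The optimised structure has C4-C1 at 2.19 Å at the transition state; the forecast of 2.35 Å for C4-C1 was 0.16 Å too long. The other contact stands as N5-C9 at 2.24 Å. The forecast of 2.20 Å for N5-C9 was 0.04 Å too short, which counts as a hit. Now set the product beside them, with C4-C1 at 1.54 Å at the product end of the path and N5-C9 at 1.46 Å.

How far have the bonds come by then? Distances alone are hard to read, so we turn to bond orders. By bond order is meant the Wiberg bond order in the IAO basis, by charge the IAO charge, at B3LYP-D3(BJ)/def2-SVP. The two new contacts show C4-C1 with a bond order of 0.37 at the transition state and N5-C9 with a bond order of 0.31. The two drawn double bonds show C4-N6 with a bond order of 1.37 and C1-C9 with a bond order of 1.52. C4-C1 has covered 38% of the way to its product bond order, and N5-C9 has covered 32% of the way to its product bond order. By this measure, the guess that N5-C9 would be the more advanced contact does not hold. The two forming bonds have made 35% of their change in bond order on average, with a synchronicity of 0.90 at the transition state. The blind forecast that the transition state would be central does not hold: this is an early transition state.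

The energies come last, once the geometry is clear. The level is M06-2X/def2-TZVP//B3LYP-D3(BJ)/def2-SVP in the gas phase, the energies are given in electronic energy and a barrier is counted from the complex of the two partners, unless something else is named. Over the whole step the calculation gives a -36.9 kcal/mol reaction energy in electronic energy between the minima at the two ends of the path at M06-2X/def2-TZVP//B3LYP-D3(BJ)/def2-SVP in the gas phase. To reach the transition state each partner pays a price, and the electronic distortion energy of partner B at B3LYP-D3(BJ)/def2-SVP in the gas phase, 8.3 kcal/mol, is smaller than that of partner A, 16.3 kcal/mol. Set against that price is an electronic interaction energy of -19.6 kcal/mol between the two distorted partners at the transition state at B3LYP-D3(BJ)/def2-SVP in the gas phase. The 16.3 kcal/mol of electronic energy to distort partner A, the 8.3 kcal/mol of electronic energy to distort partner B and the electronic interaction energy of -19.6 kcal/mol between them add up to the barrier of 5.0 kcal/mol in electronic energy above the separated molecules at B3LYP-D3(BJ)/def2-SVP in the gas phase. The climb that the question turned on comes out as a barrier that comes to 17.7 kcal/mol in electronic energy above the complex of the two partners at M06-2X/def2-TZVP//B3LYP-D3(BJ)/def2-SVP in the gas phase; the blind forecast of 15.0 kcal/mol for the barrier in electronic energy above the complex of the two partners at M06-2X/def2-TZVP//B3LYP-D3(BJ)/def2-SVP in the gas phase was 2.7 kcal/mol too low.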